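`Clc1cccc(-[n:5]2[n:7][n:1][c:4](-c3ccccc3)[n:9]2)c1`

A: The left side is a five-membered ring of four nitrogens and one carbon. C4 carries a phenyl group, N5 carries a chlorophenyl group, and N1, N7 and N9 carry nothing.

B: Write out the step.

A: Here it is: `Clc1cccc(-[n:5]2[n:7][n:1][c:4](-c3ccccc3)[n:9]2)c1>>Clc1cccc([N-:5][N+:9]#[C:4]c2ccccc2)c1.[N:7]#[N:1]`

B: So what changes?

A: C4-N1 breaks and N5-N7 breaks, and N7 and N1 leave as dinitrogen. N5, N9 and C4 remain as a three-atom chain bearing both aryl groups. As drawn, from left to right, this step is a loss of dinitrogen from a 2,5-disubstituted tetrazole to a nitrile imine.

B: What did a blind forecaster make of that from the structures alone?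

A: The forecaster reasoned that the delocalization of the ring would have to be broken before dinitrogen could be released. It expected the phenyl group to conjugate with the developing dipole. It also expected the chlorophenyl group to spread the developing negative charge on N5. The forecaster concluded that these aids would lower the barrier without making the step easy. It reasoned that such rings would survive ordinary heating and would fragment only at elevated temperature.

B: And the overall balance?

A: The forecaster expected the energy released by forming dinitrogen to nearly cancel against the lost ring delocalization and the cost of a charge-separated nitrile imine. It guessed that the products would end slightly above the tetrazole.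

B: Then how high is the saddle point?

A: Barriers are counted from the reactant at its lowest located minimum; unless something else is named they are given in electronic energy, in the gas phase, at ωB97M-V/def2-TZVP//B3LYP-D3(BJ)/def2-SVP. The calculation arrives at a 46.1 kcal/mol barrier in electronic energy above the reactant at its lowest located minimum at ωB97M-V/def2-TZVP//B3LYP-D3(BJ)/def2-SVP in the gas phase. The blind forecast of 40.0 kcal/mol for the barrier in electronic energy above the reactant at its lowest located minimum at ωB97M-V/def2-TZVP//B3LYP-D3(BJ)/def2-SVP in the gas phase was 6.1 kcal/mol too low.

B: There is one reactant here, so what about the other possible start, the minimum at the end of the path?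

A: That start gives a 46.1 kcal/mol barrier in electronic energy above the minimum at the reactant end of the path at ωB97M-V/def2-TZVP//B3LYP-D3(BJ)/def2-SVP in the gas phase.

B: Now keep the geometries and change the level.

A: The barrier in electronic energy above the reactant at its lowest located minimum in the gas phase, always with the saddle point and the minima on both sides as optimised at B3LYP-D3(BJ)/def2-SVP, comes to 37.7 kcal/mol at B3LYP-D3(BJ)/def2-SVP, 37.0 kcal/mol at B3LYP-D3(BJ)/6-31G(d), 46.8 kcal/mol at M06-2X/6-31G(d) and 46.1 kcal/mol at ωB97M-V/def2-TZVP.

B: And the shifts against the level of the geometries?

A: On the first comparison, in electronic energy in the gas phase, the change from B3LYP-D3(BJ)/def2-SVP to B3LYP-D3(BJ)/6-31G(d)//B3LYP-D3(BJ)/def2-SVP moves the barrier, counted from the reactant at its lowest located minimum, by 0.7 kcal/mol, which counts as about the same. On the second comparison, in electronic energy in the gas phase, the change from B3LYP-D3(BJ)/def2-SVP to M06-2X/6-31G(d)//B3LYP-D3(BJ)/def2-SVP raises the barrier, counted from the reactant at its lowest located minimum, by 9.0 kcal/mol.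

B: What does a continuum solvent do?

A: Going from the gas phase to a conductor-like polarizable continuum model of acetonitrile at B3LYP-D3(BJ)/def2-SVP, in electronic energy, raises the barrier, counted from the reactant at its lowest located minimum, by 1.3 kcal/mol, and going from the gas phase to the SMD (solvation model based on density) continuum model of acetonitrile at B3LYP-D3(BJ)/def2-SVP, in electronic energy, raises the barrier, counted from the reactant at its lowest located minimum, by 2.3 kcal/mol. For the second solvent, going from the gas phase to a conductor-like polarizable continuum model of toluene at B3LYP-D3(BJ)/def2-SVP, in electronic energy, moves the barrier, counted from the reactant at its lowest located minimum, by 0.7 kcal/mol, which counts as about the same, and going from the gas phase to the SMD (solvation model based on density) continuum model of toluene at B3LYP-D3(BJ)/def2-SVP, in electronic energy, raises the barrier, counted from the reactant at its lowest located minimum, by 1.6 kcal/mol.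

B: Where does the step lead?

A: The path shows a reaction energy of 17.0 kcal/mol in electronic energy between the minima at the two ends of the path at B3LYP-D3(BJ)/def2-SVP in the gas phase. It also shows a reaction energy of 19.3 kcal/mol in electronic energy between the minima at the two ends of the path at ωB97M-V/def2-TZVP//B3LYP-D3(BJ)/def2-SVP in the gas phase. The calculation adds a reaction energy of 21.3 kcal/mol in electronic energy between the separate, relaxed molecules of the two sides at ωB97M-V/def2-TZVP//B3LYP-D3(BJ)/def2-SVP in the gas phase. The blind forecast of 6.0 kcal/mol for the reaction energy in electronic energy between the separate, relaxed molecules of the two sides at ωB97M-V/def2-TZVP//B3LYP-D3(BJ)/def2-SVP in the gas phase was 15.3 kcal/mol too low.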